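On seeing the five-membered ring of `Nc1nnon1`, the forecaster thought of a ring that splits into two fragments in a single event. We can draw that on the board. The labelled reaction is `N[c:5]1[n:9][n:1][o:3][n:8]1>>N[C:5]#[N+:8][O-:3].[N:1]#[N:9]`. The ring holds C5, N9, N1, O3 and N8, and the amino group sits on C5. C5-N9 breaks and O3-N1 breaks. That releases N1 and N9 as `N#N`, while C5, N8 and O3 stay joined in `N[C:5]#[N+:8][O-:3]`, with the amino group still on C5.

Let us follow the forecaster's argument. The forecaster judged the ring bond between oxygen and nitrogen to be the weakest in the ring. It reasoned that cutting this bond would put negative charge on the oxygen of the emerging fragment at once. So it expected this bond to be stretched further at the saddle point than the carbon-nitrogen bond. The forecaster held that the carbon-nitrogen bond would be the stronger one and should stretch less. Both bonds were expected to be clearly beyond their ring values but still some way from severed.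

On the height of the climb, the forecaster argued that the amino group would push electron density toward the carbon and should ease the departure of the nitrogen. It reasoned that the cyclic sextet would still have to be given up, so that a barrier should remain. On position, the forecaster thought that the release of dinitrogen would pull the saddle point toward the reactant side, and it thought that the cost of disrupting the ring would pull it back toward the middle. Its guess was central.

Now we turn to geometry. In the ring the calculation gives a C5-N9 distance of 1.39 Å at the reactant end of the path and an O3-N1 distance of 1.37 Å. At the saddle point it gives C5-N9 at 1.69 Å and O3-N1 at 2.10 Å at the transition state. For how much bonding is left we need a convention: bond orders are Wiberg bond orders in the IAO basis and charges are IAO charges, at B3LYP-D3(BJ)/def2-SVP. With that in hand, the bond order of O3-N1 at the transition state, 0.34, is smaller than that of C5-N9, 0.61. In terms of progress, C5-N9 has made 48% of its change in bond order at the transition state, and O3-N1 has made 70% of its change in bond order. The oxygen carries a charge of -0.07 e on O3 at the reactant end of the path and then a charge of -0.28 e on O3 at the transition state. As for the shape of the route, the path runs in two stages through a single transition state, with no minimum between them.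

Next we ask how high the saddle point sits, and for that we fix the terms: the level is ωB97M-V/def2-TZVP//B3LYP-D3(BJ)/def2-SVP in the gas phase and the energies are given in electronic energy, unless something else is named; a barrier is counted from the minimum at the reactant end of the path. The calculation gives a barrier of 22.0 kcal/mol in electronic energy above the minimum at the reactant end of the path at ωB97M-V/def2-TZVP//B3LYP-D3(BJ)/def2-SVP in the gas phase. For the whole step it gives a reaction energy of -4.3 kcal/mol in electronic energy between the minima at the two ends of the path at ωB97M-V/def2-TZVP//B3LYP-D3(BJ)/def2-SVP in the gas phase.

We go through the guesses one at a time. On the carbon-nitrogen bond, the blind forecast of 1.80 Å for C5-N9 at the transition state came out 0.11 Å too long, which counts as a hit. On the oxygen-nitrogen bond, the forecast of 2.00 Å for O3-N1 came out 0.10 Å too short, which counts as a hit. On where the saddle point lies, the blind forecast that the transition state would be central holds: the transition state is central. On the climb, the blind forecast of 23.0 kcal/mol for the barrier in electronic energy above the minimum at the reactant end of the path at ωB97M-V/def2-TZVP//B3LYP-D3(BJ)/def2-SVP in the gas phase came out 1.0 kcal/mol too high, which counts as a hit.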